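The forecaster thought of a shift of the carbonyl carbon within the ring on seeing `C[c:5]1[nH][c:6](=O)[nH:9][c:8]1N` next to `[H]/[N:9]=[C:8](\N)[C@@:5]1(C)N[C:6]1=O`. What the drawings say is plain enough. C6 is the carbonyl carbon of the five-membered ring, bonded to N9 on one side and to the other ring nitrogen on the other side. C5 carries the methyl group, C8 carries the amino group. In the step N9-C6 breaks and C6-C5 forms. The five-membered ring is gone afterwards, and a three-membered ring of C5, C6 and the remaining ring nitrogen stands in its place, with N9 left as the imine nitrogen on C8. The reacting atoms C5, C6, N9 and C8 make a ring of four atoms at the transition state.

Now the reasoning toward the guesses. The forecaster pictured C6 as bound partly to N9 and partly to C5 at once on the way across. The forecaster argued that the groups on the reacting atoms all work against the step. It reasoned that the reactant is a delocalised heterocycle and that the amide link from N9 to C6 is strengthened by lone-pair donation into the carbonyl group. The forecaster judged that the small lactam ring of the product would be costly and that the new amidine on C8 could not make up for what is given up. The forecaster concluded that the step would be strongly endothermic and that the transition state should therefore look like the product. On that reasoning the new bond was expected to be nearly formed and the old one well stretched. For the barrier, the forecaster reasoned that it would have to cover the reaction energy and, on top, the cost of disrupting the amide.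

Geometry of the saddle point next. The calculation gives lengths of 1.87 Å for C6-C5 and 2.03 Å for N9-C6 at the transition state, with a single imaginary frequency of 576i cm-1. For reference, the calculation gives an N9-C6 distance of 1.39 Å at the reactant end of the path and a C6-C5 distance of 1.49 Å at the product end of the path. How far along are the two bonds? A note on terms: by bond order is meant the Wiberg bond order in the IAO basis, by charge the IAO charge, at B3LYP-D3(BJ)/def2-SVP. The calculation gives a C6-C5 bond order of 0.38 at the transition state and an N9-C6 bond order of 0.33. In terms of progress, C6-C5 has covered 41% of the way to its product bond order, while N9-C6 has covered 71% of the way to its product bond order. As for the sequence, along the path C6-C5 lags behind N9-C6, and the path runs in one stage. According to the calculation, on average the two forming and breaking bonds stand at 56% of their change in bond order at the transition state. The charge on the departing nitrogen goes with this: the calculation gives -0.32 e on N9 at the reactant end of the path and -0.56 e on N9 at the transition state.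

Energies. Convention for these notes: the level is ωB97M-V/def2-TZVP//B3LYP-D3(BJ)/def2-SVP in the gas phase and the energies are given in electronic energy, unless something else is named; a barrier is counted from the minimum at the reactant end of the path. The calculation gives a reaction energy of 41.5 kcal/mol in electronic energy between the minima at the two ends of the path at ωB97M-V/def2-TZVP//B3LYP-D3(BJ)/def2-SVP in the gas phase. For the climb to the saddle point the calculation gives a barrier of 74.2 kcal/mol in electronic energy above the minimum at the reactant end of the path at ωB97M-V/def2-TZVP//B3LYP-D3(BJ)/def2-SVP in the gas phase. As a check across functionals, on this one geometry the barrier in electronic energy above the minimum at the reactant end of the path in the gas phase comes to 74.9 kcal/mol at B3LYP-D3(BJ)/def2-SVP, 75.3 kcal/mol at M06-2X/def2-TZVP and 74.2 kcal/mol at ωB97M-V/def2-TZVP.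

Verdicts, item by item. On the forming bond: the blind forecast of 1.75 Å for C6-C5 at the transition state came out 0.12 Å too short, which counts as a hit. On the breaking bond: the forecast of 1.95 Å for N9-C6 came out 0.08 Å too short, which counts as a hit. On where the saddle point sits along the path: the blind forecast that the transition state would be late does not hold: this is a central transition state. On the height: the blind forecast of 78.0 kcal/mol for the barrier in electronic energy above the minimum at the reactant end of the path at ωB97M-V/def2-TZVP//B3LYP-D3(BJ)/def2-SVP in the gas phase came out 3.8 kcal/mol too high.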